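`C[C:4](N)=[N+:3]=[C-:5][CH3:9]`

Student: How high is the barrier for this step, and how much does that number depend on the level of theory?

Tutor: Start with the bonds that have to be made and broken: C4-H9 has to form and C9-H9 has to break, in the reaction drawn as `C[C:4](N)=[N+:3]=[C-:5][CH3:9]>>C[CH:4](N)[N:3]=[C:5]=[CH2:9]`. Read the two sides atom by atom. On the left, H9 is one of the hydrogens of the methyl carbon C9, which is attached to C5, while C4 carries a methyl group and an amino group and is doubly bonded to N3. On the right, the former H9 is attached to C4. In the same step, C9-C5 rises to a double bond and C4-N3 drops to a single bond. So one hydrogen moves from C9 to C4, and the formal charges drawn on N3 and C5 are gone in the product.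

The saddle point and the minima on both sides were optimised at B3LYP-D3(BJ)/def2-SVP, and every other level here is a single point on those geometries. That leaves three questions open. How high is the saddle point above the reactant end? What energy separates the two ends of the path? And how far do those numbers differ from one level to the next?

One convention comes before any energy: what follows is electronic energy at B3LYP-D3(BJ)/def2-SVP in the gas phase wherever nothing else is named, with each barrier counted from the minimum at the reactant end of the path. The step has to pass a 41.1 kcal/mol barrier in electronic energy above the minimum at the reactant end of the path at B3LYP-D3(BJ)/def2-SVP in the gas phase. Between reactant and product, the calculation finds a reaction energy in electronic energy between the minima at the two ends of the path at B3LYP-D3(BJ)/def2-SVP in the gas phase that comes to -14.8 kcal/mol.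

Now take the other levels one at a time, keeping the same two quantities in view. Next comes B3LYP/def2-SVP, which shares its basis set with the level of the geometries. The step there has a 42.7 kcal/mol barrier in electronic energy above the minimum at the reactant end of the path at B3LYP/def2-SVP//B3LYP-D3(BJ)/def2-SVP in the gas phase. The two ends of the path show a reaction energy in electronic energy between the minima at the two ends of the path at B3LYP/def2-SVP//B3LYP-D3(BJ)/def2-SVP in the gas phase that comes to -14.5 kcal/mol. Set against B3LYP-D3(BJ)/def2-SVP, B3LYP/def2-SVP//B3LYP-D3(BJ)/def2-SVP raises the barrier, counted from the minimum at the reactant end of the path, by 1.6 kcal/mol, both in electronic energy in the gas phase.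

Then the basis set changes along with the functional, and M06-2X/def2-TZVP is the level to look at. The step now has a 44.3 kcal/mol barrier in electronic energy above the minimum at the reactant end of the path at M06-2X/def2-TZVP//B3LYP-D3(BJ)/def2-SVP in the gas phase. For the two ends of the path, there is a reaction energy in electronic energy between the minima at the two ends of the path at M06-2X/def2-TZVP//B3LYP-D3(BJ)/def2-SVP in the gas phase that comes to -19.8 kcal/mol. Set against B3LYP-D3(BJ)/def2-SVP, M06-2X/def2-TZVP//B3LYP-D3(BJ)/def2-SVP raises the barrier, counted from the minimum at the reactant end of the path, by 3.2 kcal/mol, both in electronic energy in the gas phase.

One level remains, and it shares its basis set with the one before it. Last of all, the step has a 41.9 kcal/mol barrier in electronic energy above the minimum at the reactant end of the path at ωB97M-V/def2-TZVP//B3LYP-D3(BJ)/def2-SVP in the gas phase. Its two ends show a reaction energy in electronic energy between the minima at the two ends of the path at ωB97M-V/def2-TZVP//B3LYP-D3(BJ)/def2-SVP in the gas phase that comes to -19.8 kcal/mol. Set against B3LYP-D3(BJ)/def2-SVP, ωB97M-V/def2-TZVP//B3LYP-D3(BJ)/def2-SVP moves the barrier, counted from the minimum at the reactant end of the path, by 0.8 kcal/mol, which counts as about the same, both in electronic energy in the gas phase.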